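Question: for the step `N#Cc1cccc([N:5]=[N+:6]=[N-:9])c1.C[C:4](C(=O)C(F)(F)F)=[CH2:3]>>C[C@@:4]1(C(=O)C(F)(F)F)[N:5](c2cccc(C#N)c2)[N:6]=[N:9][CH2:3]1`, how high is the barrier, how long are the two forming bonds at the transition state, and where along the path does that transition state lie?

The first thought on seeing the structures would be that both new bonds should form in one transition state. The forecaster mistook the terminal nitrogen N9 for the nucleophilic end, which in an azide is the substituted nitrogen, here N5. It also reasoned that the trifluoromethyl ketone would polarise the alkene and make the methylene carbon C3 the electrophilic end. From this it expected N9-C3 to form first and to be well advanced at the transition state. The forecaster reasoned that the substituted C4 and the aryl-bound N5, which it took to be electron-poor but which is probably the azide's most electron-rich nitrogen, would keep N5-C4 the longer of the two. The cyano group on the ring was thought to slow the step somewhat. The forecaster judged that the trifluoroacetyl group should still leave the step reasonably facile. The forecaster concluded that long forming bonds and a partly kept double bond would make the transition state central.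

As drawn, from left to right, this step is a 1,3-dipolar cycloaddition of an azide to an alkene.

Partner A is `N#Cc1cccc([N:5]=[N+:6]=[N-:9])c1`, which bears N5, N6 and N9, and partner B is `[CH2:3]=[C:4](C)C(=O)C(F)(F)F`, which bears C3 and C4.

The drawings settle the bookkeeping. The aryl ring with its cyano group is bonded to N5, C4 carries the methyl group and the trifluoroacetyl group, and C3 is the methylene end of the alkene. The new bonds are N5-C4 and N9-C3, so a ring of five atoms closes through N5, N6, N9, C3 and C4. C4-C3 drops to a single bond, and N5-N6 drops to a single bond as well.

The path has a single stage. That leaves one saddle point to inspect, and its geometry is the place to start. The optimised saddle point has N5-C4 measuring 2.26 Å at the transition state. The forecast of 2.50 Å for N5-C4 turned out 0.24 Å too long. The next bond to ask about is N9-C3, and the same structure has N9-C3 measuring 1.94 Å. The forecast of 2.05 Å for N9-C3 turned out 0.11 Å too long, which counts as a hit.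

Lengths alone do not place a saddle point on the path, so bond orders come next. The bond orders are of Wiberg's kind, in the IAO basis and the charges are IAO charges, at B3LYP-D3(BJ)/def2-SVP. The saddle point carries a bond order of 0.25 for N5-C4 at the transition state and a bond order of 0.48 for N9-C3. Inside the ring, the same structure has a bond order of 1.40 for N5-N6, a bond order of 1.40 for C4-C3 and a bond order of 2.04 for N6-N9. Measured against the two ends of the path, N5-C4 stands at 27% of its change in bond order, and N9-C3 stands at 48% of its change in bond order. The pair of forming bonds shows a synchronicity of 0.71 at the transition state. The two forming bonds have made 37% of their change in bond order on average at the transition state. The blind forecast that the transition state would be central does not hold: this is an early transition state.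

Now the two partners as they meet. On the orbitals, the gap from the HOMO of partner B to the LUMO of partner A at B3LYP-D3(BJ)/def2-SVP, 5.8 eV, is larger than the gap from the HOMO of partner A to the LUMO of partner B at B3LYP-D3(BJ)/def2-SVP, 4.5 eV. As for the charge, partner A has taken up 0.03 e of charge at the transition state, and partner B has given up 0.03 e of charge at the transition state.

The remaining question is the energy of this arrangement. Unless something else is named, barriers are counted from the complex of the two partners and given in electronic energy, in the gas phase, at M06-2X/def2-TZVP//B3LYP-D3(BJ)/def2-SVP. Bending both partners into their saddle-point shapes has a price: the electronic distortion energy of partner B at B3LYP-D3(BJ)/def2-SVP in the gas phase, 8.7 kcal/mol, is smaller than that of partner A, 23.6 kcal/mol. Against this price stands an electronic interaction energy of -22.9 kcal/mol between the two distorted partners at the transition state at B3LYP-D3(BJ)/def2-SVP in the gas phase. The two ends of the path are separated by a -15.9 kcal/mol reaction energy in electronic energy between the minima at the two ends of the path at M06-2X/def2-TZVP//B3LYP-D3(BJ)/def2-SVP in the gas phase. As for the climb itself, the barrier in electronic energy above the complex of the two partners in the gas phase, always with the saddle point and the minima on both sides as optimised at B3LYP-D3(BJ)/def2-SVP, comes to 18.8 kcal/mol at B3LYP-D3(BJ)/def2-SVP, 22.7 kcal/mol at ωB97X-D/6-311+G(d,p), 22.3 kcal/mol at ωB97X-D/def2-SVP, 24.4 kcal/mol at ωB97X-D/def2-TZVP and 25.6 kcal/mol at M06-2X/def2-TZVP. The blind forecast of 17.0 kcal/mol for the barrier in electronic energy above the complex of the two partners at M06-2X/def2-TZVP//B3LYP-D3(BJ)/def2-SVP in the gas phase turned out 8.6 kcal/mol too low.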